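Notes to self on a pair of aziridines. Reading the drawings: both reactants are a three-membered ring of one nitrogen and two carbons, and the acetyl member is `CC(=O)N1CC1`, the cyclopropyl member `C1CC1N1CC1`. The whole step for the acetyl case is `CC(=O)[N:6]1C[CH2:3]1>>CC(=O)[NH+:6]1C[CH-:3]1`, for the cyclopropyl case `C1CC1[N:6]1C[CH2:3]1>>C1CC1[NH+:6]1C[CH-:3]1`. In each, N6-H3 forms and C3-H3 breaks, and the product is drawn with a plus on N6 and a minus on C3. The reacting atoms H3, C3 and N6 make a ring of three atoms at the transition state of the acetyl member. The one thing that changes is the group on N6, an atom that takes up a new bond. C3 is the ring neighbour of N6 and bears none of the varied group.

What one would expect from the structures alone. The forecaster reasoned that the acetyl group shares the nitrogen lone pair with its carbonyl, and it reasoned that this should leave a poor acceptor for H3. It thought that the positive nitrogen would also suffer from the carbonyl standing directly on it. The forecaster judged that the negative carbon would get no help from the acetyl group. With cyclopropyl, the forecaster pictured an ordinary amine nitrogen with a localised lone pair, and it thought that the group would tolerate the positive charge. The forecaster expected the cyclopropyl member to have the lower barrier, by a gap that it put down to lost amide stabilisation plus an inductive penalty.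

Convention before any energy: what follows is electronic energy at ωB97X-D3/def2-TZVP in the gas phase wherever nothing else is named, with each barrier counted from the reactant as the data set optimised it. The energies at ωB97X-D3/def2-TZVP are those of the data set of Grambow, Pattanaik and Green; the set checked for each saddle point that the motion of the imaginary mode fits the bonds that change and reports no path followed down from any of them; bond orders, charges and any energy named at B3LYP-D3(BJ)/def2-SVP are ours, on the data set's geometries. On which member: the blind forecast that the cyclopropyl member would have the lower barrier holds: the barrier in electronic energy at ωB97X-D3/def2-TZVP in the gas phase (above the reactant as the data set optimised it) for the cyclopropyl member, 69.4 kcal/mol, is lower than that for the acetyl member, 71.7 kcal/mol. As for the size of the difference, the blind forecast of 7.0 kcal/mol for the gap by which the cyclopropyl member would lie below the other, both barriers taken in electronic energy at ωB97X-D3/def2-TZVP in the gas phase (above the reactant as the data set optimised it), came out 4.7 kcal/mol too large. Stated from one member to the other, the barrier in electronic energy at ωB97X-D3/def2-TZVP in the gas phase (above the reactant as the data set optimised it) of the acetyl member lies 2.3 kcal/mol above that of the cyclopropyl member.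

Now the two saddle points, bond by bond. The group stands on N6. The bond to ask about next is N6-H3: the optimised structures have N6-H3 at 1.16 Å at the transition state of the acetyl member and N6-H3 at 1.13 Å at the transition state of the cyclopropyl member. For the breaking bond, C3-H3 at the transition state of the cyclopropyl member, 1.42 Å, is longer than that bond at the transition state of the acetyl member, 1.38 Å.

How far the bonds have come needs a definition: the bond orders are of Wiberg's kind, in the IAO basis, at B3LYP-D3(BJ)/def2-SVP on the data set's geometries. In the acetyl case the two forming and breaking bonds have made 59% of their change in bond order on average at the transition state of the acetyl member, and the transition state of the acetyl member is central. In the cyclopropyl case the two forming and breaking bonds have made 64% of their change in bond order on average at the transition state of the cyclopropyl member, and the transition state of the cyclopropyl member is late. On how evenly the two bonds change: the synchronicity at the transition state of the cyclopropyl member, 0.98, and that at the transition state of the acetyl member, 0.98, are about the same.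

The product side, to close: the reaction energy in electronic energy at ωB97X-D3/def2-TZVP in the gas phase (between the two sides as the data set optimised them) for the cyclopropyl member, 54.6 kcal/mol, is lower than that for the acetyl member, 58.2 kcal/mol.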